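The reacting atoms of `Clc1ccccc1[N:8]=[N+:7]=[N-:4].C[C:2](C)=[CH2:1]>>C[C:2]1(C)[N:4]=[N:7][N:8](c2ccccc2Cl)[CH2:1]1` carry different groups at each end. On the azide `[N-:4]=[N+:7]=[N:8]c1ccccc1Cl`, N8 bears a phenyl ring with a chlorine on the ring carbon adjacent to the point of attachment, whereas N7 and N4 bear no substituent. On the alkene `[CH2:1]=[C:2](C)C`, C2 bears two methyl groups and no hydrogen, and C1 is a methylene end with two hydrogens.

The step drawn here, read from left to right, is a 1,3-dipolar cycloaddition of an azide to an alkene.

The azide contributes the chain N8, N7, N4, in which N7 is drawn with a formal positive charge and N4 with a formal negative charge. The alkene contributes C1 and C2, joined by a double bond. Two bonds form in this step, N8-C1 and N4-C2. The new bond N8-C1 joins the nitrogen that carries the aryl ring to the methylene carbon. The new bond N4-C2 joins the terminal nitrogen of the azide to the carbon that carries the two methyl groups. C1-C2 drops to a single bond, and N8-N7 drops to a single bond as well. N4-N7 is drawn as a double bond on both sides of the arrow, and the drawing alone can say nothing of any change in it.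

The product `C[C:2]1(C)[CH2:1][N:8](c2ccccc2Cl)[N:7]=[N:4]1` holds a five-membered ring made of three nitrogens and two carbons, with no formal charge on any atom. In this ring, C2 is bonded to N4, to C1 and to its two methyl groups. C1 keeps its two hydrogens and stands between C2 and N8. N8 keeps the chlorine-bearing aryl ring and is bonded to N7 and C1, while N4 and N7 still carry no substituent. The chlorine stays on the aryl ring, and neither that ring nor the methyl groups hold a bond that changes in this step. The drawn structures fix the two ends of the step and leave open what lies between them. At the saddle point, N8, N7, N4, C2 and C1 form a ring of five atoms.

At B3LYP-D3(BJ)/def2-SVP in the gas phase: electronic energies, counted from the complex of the two partners; a bond's progress is the share made of its change in Wiberg bond order between the path's two ends. The step has a barrier of 21.1 kcal/mol and a reaction energy of -18.8 kcal/mol. The saddle point has N8-C1 at 2.16 Å (bond order 0.32) and N4-C2 at 2.13 Å (bond order 0.35). At the saddle point the two forming bonds have come 35% of their way on the mean; its class, 434 steps computed alike, has a median of 35%, with eight of ten from 26% to 39%: this step lies inside that span. These steps split at their median reaction energy, -21.0 kcal/mol: the more downhill half has its saddle points at a median of 34%, the other half at 37%: in this class the bonds have come less far at the saddle points of the more downhill steps; this step is of the less downhill half. Three classes, computed alike and ordered by their median reaction energies, each with that median and, behind it, the median of how far the bonds have come at its saddle points: a 1,3-dipolar cycloaddition of a sulfine (a thiocarbonyl oxide) to an alkyne, 405 steps: -57.5 kcal/mol, 30%; this step's class, 434 steps: -21.0 kcal/mol, 35%; a loss of dihydrogen from a five-membered ring (a 1,4-elimination across the ring), 128 steps: +10.1 kcal/mol, 47%. Within 9 points of the median of this step's class: there lie eight of ten or more of its steps, and so much a next step of the class has to allow for; less far the more downhill that next step is. For steps of this kind the more reliable ωB97M-V/def2-TZVP puts the reaction energy about 5 kcal/mol lower than B3LYP-D3(BJ)/def2-SVP does, which would make it about -24 kcal/mol for this step. At ωB97M-V/def2-TZVP the median reaction energy for this step's class would be about -26 kcal/mol in place of -21.0 kcal/mol. At ωB97M-V/def2-TZVP the median reaction energy for the 1,3-dipolar cycloaddition of a sulfine to an alkyne would be about -50 kcal/mol in place of -57.5 kcal/mol.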